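`C=[C:6]=[N:7][CH:8]=[C:5](C)C`

Question: what does replacing the hydrogen on C8 by a methyl group do to the barrier of this four-membered ring closure?

Begin with the structures. The hydrogen member is `C=[C:6]=[N:7][CH:8]=[C:5](C)C`, the methyl member is `C=[C:6]=[N:7][C:8](C)=[C:5](C)C`. In both, C5 carries two methyl groups, and C6 carries a terminal methylene group and is doubly bonded to N7. C8 lies between N7 and C5. The new bond is C5-C6, which closes the chain to a ring, as `C=[C:6]=[N:7][CH:8]=[C:5](C)C>>C=[C:6]1[N:7]=[CH:8][C:5]1(C)C` displays. C8 is therefore an inner atom of the chain and a neighbour of C5. It takes no part in the new bond itself.

The forecaster reasoned that a group on such an atom should have only a small electronic effect on the bond formation. It expected the methyl group on C8 to be pressed against the neighbouring methyl group on C5 in the open chain. The forecaster thought that ring closure would spread these two groups apart, and that this relief would help the methyl member on its way to the transition state. It also expected the methyl group to support the imine that develops at C8. Against this, the forecaster argued that the extra methyl group should stabilise the open alkene, and that the effects would partly cancel. Its conclusion was that the methyl member would have the lower barrier, and that the margin would be small.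

A word on conventions: unless something else is named, an energy here is an electronic energy at ωB97M-V/def2-TZVP on geometries from B3LYP-D3(BJ)/def2-SVP in the gas phase, and a barrier is counted from the minimum at the reactant end of the path. On the direction of the effect, the blind forecast that the methyl member would have the lower barrier holds: the barrier in electronic energy above the minimum at the reactant end of the path at ωB97M-V/def2-TZVP//B3LYP-D3(BJ)/def2-SVP in the gas phase for the hydrogen member, 40.7 kcal/mol, is higher than that for the methyl member, 36.4 kcal/mol. The blind forecast of 1.2 kcal/mol for the gap by which the methyl member would lie below the other, both barriers taken in electronic energy above the minimum at the reactant end of the path at ωB97M-V/def2-TZVP//B3LYP-D3(BJ)/def2-SVP in the gas phase, came out 3.1 kcal/mol too small. Set side by side, the barrier in electronic energy above the minimum at the reactant end of the path at ωB97M-V/def2-TZVP//B3LYP-D3(BJ)/def2-SVP in the gas phase of the methyl member lies 4.3 kcal/mol below that of the hydrogen member.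

Now the transition states, each with a ring of four reacting atoms. For the terms that come next, by bond order is meant the Wiberg bond order in the IAO basis, by charge the IAO charge, at B3LYP-D3(BJ)/def2-SVP. The calculation finds that the two members are about the same in the C5-C6 distance, the charge on C5 and the charge on C6, all at the transition state. As to the place on the path, the transition state is central in both members.

What remains is where the step ends: the reaction energy in electronic energy between the minima at the two ends of the path at ωB97M-V/def2-TZVP//B3LYP-D3(BJ)/def2-SVP in the gas phase for the methyl member, -7.2 kcal/mol, is lower than that for the hydrogen member, -0.5 kcal/mol.

At the level of the geometries themselves, the hydrogen member has a 43.3 kcal/mol barrier in electronic energy above the minimum at the reactant end of the path at B3LYP-D3(BJ)/def2-SVP in the gas phase for the hydrogen member. The methyl member has a 38.0 kcal/mol barrier in electronic energy above the minimum at the reactant end of the path at B3LYP-D3(BJ)/def2-SVP in the gas phase for the methyl member.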